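Notes to self on the methyl-shift step `[H]/[N:7]=[C:5](\C)C(C)(C)[C:6](C)([OH:3])[CH3:1]>>CC(C)([C:5](C)([NH2:7])[CH3:1])[C:6](C)=[O:3]`. Start with the drawn reactant, `[H]/[N:7]=[C:5](\C)C(C)(C)[C:6](C)([OH:3])[CH3:1]`. C5 is the imine carbon: doubly bonded to N7, carrying one methyl group, and attached to a central quaternary carbon that bears two methyl groups. On the other side of that quaternary carbon sits C6, which carries the hydroxyl group (O3 with H3), the labelled methyl C1 and one further methyl. N7 has a single hydrogen of its own. So the imine and the alcohol are separated by one fully substituted carbon.

Now the product, `CC(C)([C:5](C)([NH2:7])[CH3:1])[C:6](C)=[O:3]`. C6 has become a ketone carbon and C5 a carbon with an amino group and two methyl groups. Reading the two drawings against each other: C1-C5 forms and N7-H3 forms, while C6-C1 breaks and O3-H3 breaks. C6-O3 rises to a double bond, and C5-N7 drops to a single bond. A methyl group crosses from the carbinol carbon to the imine carbon, and the hydroxyl hydrogen crosses from oxygen to nitrogen, all in the same step. At the saddle point the reacting atoms form a ring of six atoms.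

What the drawings leave open: how high is the barrier for moving a whole methyl group this way? What is the energy balance between imine plus alcohol on one side and amine plus ketone on the other? And how does each number come out at the other levels, taken as single points on the structures optimised at the geometry's own level?

Convention for everything below: barriers are counted from the minimum at the reactant end of the path; unless something else is named they are given in electronic energy, in the gas phase, at B3LYP-D3(BJ)/def2-SVP.

For the step at the geometry's own level the calculation gives a 55.0 kcal/mol barrier in electronic energy above the minimum at the reactant end of the path at B3LYP-D3(BJ)/def2-SVP in the gas phase. The energy balance there is a -2.9 kcal/mol reaction energy in electronic energy between the minima at the two ends of the path at B3LYP-D3(BJ)/def2-SVP in the gas phase.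

Same functional name with the dispersion term left off comes next: I get a 56.3 kcal/mol barrier in electronic energy above the minimum at the reactant end of the path at B3LYP/def2-SVP//B3LYP-D3(BJ)/def2-SVP in the gas phase. Put as a shift, at B3LYP-D3(BJ)/def2-SVP, in electronic energy, the D3(BJ) dispersion term lowers the barrier, counted from the minimum at the reactant end of the path, by 1.2 kcal/mol. The balance between the two ends is a -2.7 kcal/mol reaction energy in electronic energy between the minima at the two ends of the path at B3LYP/def2-SVP//B3LYP-D3(BJ)/def2-SVP in the gas phase.

Then the two triple-zeta single points. One of them yields a 61.7 kcal/mol barrier in electronic energy above the minimum at the reactant end of the path at M06-2X/def2-TZVP//B3LYP-D3(BJ)/def2-SVP in the gas phase. As a shift, set against B3LYP-D3(BJ)/def2-SVP, M06-2X/def2-TZVP//B3LYP-D3(BJ)/def2-SVP raises the barrier, counted from the minimum at the reactant end of the path, by 6.7 kcal/mol, both in electronic energy in the gas phase. Its balance is a -3.1 kcal/mol reaction energy in electronic energy between the minima at the two ends of the path at M06-2X/def2-TZVP//B3LYP-D3(BJ)/def2-SVP in the gas phase.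

The remaining level has a 60.6 kcal/mol barrier in electronic energy above the minimum at the reactant end of the path at ωB97M-V/def2-TZVP//B3LYP-D3(BJ)/def2-SVP in the gas phase. Here set against B3LYP-D3(BJ)/def2-SVP, ωB97M-V/def2-TZVP//B3LYP-D3(BJ)/def2-SVP raises the barrier, counted from the minimum at the reactant end of the path, by 5.6 kcal/mol, both in electronic energy in the gas phase. For the two ends of the path the computed value is a -3.7 kcal/mol reaction energy in electronic energy between the minima at the two ends of the path at ωB97M-V/def2-TZVP//B3LYP-D3(BJ)/def2-SVP in the gas phase.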